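`c1coc([N+:7]#[C-:3])c1.CS[c:4]1[n:8][n:2][c:11](SC)[n:5][n:6]1`

Start with what sits on the atoms that will react. C3 is the bare end carbon of the isocyanide, and its neighbour N7 carries the furan ring, joined through the ring carbon next to oxygen. The tetrazine is a six-membered ring with four nitrogens. Its two carbons, C4 and C11, face each other across the ring, and each bears a methylthio group. C4 has N6 and N8 as neighbours, while C11 has N2 and N5. The reaction as drawn is `c1coc([N+:7]#[C-:3])c1.CS[c:4]1[n:8][n:2][c:11](SC)[n:5][n:6]1>>CS[C@@:4]12[C:3](=[N:7]c3ccco3)[C@@:11](SC)([N:2]=[N:8]1)[N:5]=[N:6]2`.

The step drawn here, read from left to right, is a [4+1] cycloaddition of an isocyanide to a 1,2,4,5-tetrazine.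

Reading the drawing, C3-C4 forms and C3-C11 forms, so one carbon ends up bridging the old ring. N2-N8 rises to a double bond, and so does N6-N5. In the product, C3 is double-bonded to N7.

The forecaster reasoned that the four ring nitrogens made the tetrazine strongly electron-poor. It reasoned that donation from the lone pair on C3 into the ring should start the bonding. The methylthio groups were expected to blunt the ring's reactivity a little, and the furyl group was expected to temper C3 slightly. The forecaster reasoned that the two new carbon-carbon bonds should outweigh what the ring gives up and the cost of the bridged cage, which should leave the reaction downhill.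

The setting, unless another is named: electronic energy, ωB97M-V/def2-TZVP//B3LYP-D3(BJ)/def2-SVP, the gas phase, with a barrier measured from the separated molecules.

The climb to the saddle point comes out as a barrier of 19.7 kcal/mol in electronic energy above the separated molecules at ωB97M-V/def2-TZVP//B3LYP-D3(BJ)/def2-SVP in the gas phase. The blind forecast of 18.0 kcal/mol for the barrier in electronic energy above the separated molecules at ωB97M-V/def2-TZVP//B3LYP-D3(BJ)/def2-SVP in the gas phase was 1.7 kcal/mol too low, which counts as a hit.

Adding vibrational ground-state motion brings a barrier of 20.4 kcal/mol in electronic energy with zero-point energy above the separated molecules at ωB97M-V/def2-TZVP//B3LYP-D3(BJ)/def2-SVP in the gas phase. Going from electronic energy to electronic energy with zero-point energy at B3LYP-D3(BJ)/def2-SVP in the gas phase moves the barrier, counted from the separated molecules, by 0.7 kcal/mol: the two values count as about the same. Enthalpy brings a barrier of 20.1 kcal/mol in enthalpy above the separated molecules at ωB97M-V/def2-TZVP//B3LYP-D3(BJ)/def2-SVP in the gas phase. Going from electronic energy to enthalpy at B3LYP-D3(BJ)/def2-SVP in the gas phase moves the barrier, counted from the separated molecules, by 0.4 kcal/mol: the two values count as about the same.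

Free energy is the next thing a chemist asks for, and the calculation has a barrier of 32.1 kcal/mol in free energy (harmonic, 1 atm) above the separated molecules at ωB97M-V/def2-TZVP//B3LYP-D3(BJ)/def2-SVP in the gas phase. Going from electronic energy to free energy (harmonic, 1 atm) at B3LYP-D3(BJ)/def2-SVP in the gas phase raises the barrier, counted from the separated molecules, by 12.4 kcal/mol.

The treatment of low modes after Grimme gives each vibration an entropy between that of a harmonic oscillator and that of a free rotor, nearer the rotor the softer the vibration, while zero-point energy and enthalpy stay harmonic. That treatment yields a barrier of 33.8 kcal/mol in free energy (low modes after Grimme, 1 atm) above the separated molecules at ωB97M-V/def2-TZVP//B3LYP-D3(BJ)/def2-SVP in the gas phase.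

Now the standard state. The harmonic route gives a barrier of 30.2 kcal/mol in free energy (harmonic, 1 M) above the separated molecules at ωB97M-V/def2-TZVP//B3LYP-D3(BJ)/def2-SVP in the gas phase. The Grimme route gives a barrier of 31.9 kcal/mol in free energy (low modes after Grimme, 1 M) above the separated molecules at ωB97M-V/def2-TZVP//B3LYP-D3(BJ)/def2-SVP in the gas phase.

That leaves where the step leads. The path has a 3.8 kcal/mol reaction energy in electronic energy between the minima at the two ends of the path at ωB97M-V/def2-TZVP//B3LYP-D3(BJ)/def2-SVP in the gas phase. It also has a 7.5 kcal/mol reaction energy in electronic energy between the minima at the two ends of the path at B3LYP-D3(BJ)/def2-SVP in the gas phase. The step has a -4.7 kcal/mol reaction energy in electronic energy between the separate, relaxed molecules of the two sides at ωB97M-V/def2-TZVP//B3LYP-D3(BJ)/def2-SVP in the gas phase. The blind forecast of -22.0 kcal/mol for the reaction energy in electronic energy between the separate, relaxed molecules of the two sides at ωB97M-V/def2-TZVP//B3LYP-D3(BJ)/def2-SVP in the gas phase was 17.3 kcal/mol too low.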